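Student: Here is the step, `c1cc2[c:8](CCC/C2=N\O)[cH:6][c:3]1Oc1nc(Nc2cc(OC)c(c(c2)OC)OC)cnc1.[CH3:7]>>c1(nc(cnc1)O[C:3]1C=CC2/C(=N/O)CCC[C:8]=2[C@H:6]1[CH3:7])Nc1cc(OC)c(c(c1)OC)OC`; which bonds change, and how large is the barrier?

Tutor: On seeing these structures the forecaster thought that this would be an early and exothermic addition. The drawing shows an addition of a small carbon radical to a carbon of a six-membered aromatic ring. Read the drawing with me. C6-C7 forms, and it joins the methyl carbon C7 to the ring carbon C6. C3-C6 drops to a single bond in the product, and C8-C6 does too.

Now for the forecaster's reasoning on the height of the barrier. The forecaster reasoned that the ring would pay for the attack with its aromatic character. The forecaster reasoned that the unpaired electron would spread over C3, C8 and the ring carbon para to C6. The oxygen on C3 could donate a lone pair, and the alkyl group on C8 should give a small stabilization. The forecaster judged that the oxime should add little direct help, since its carbon would lie at a node. The forecaster assumed a methyl radical nearly neutral in polarity, so these effects should stay small. The two substituted neighbours of C6 should add a slight cost, though the small radical would keep that cost minor. The forecaster concluded that the barrier would lie a little below that of the parent arene. It pictured a transition state close to the reactants, and it expected a long forming C6-C7 bond there.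

Now for the calculation itself. Energies are gas-phase electronic energy, counted from the isolated molecules. OrbMol v2 (a neural network potential) produced geometries and energies. For the step you asked about, the calculation gives an 8.4 kcal/mol barrier. The blind forecast of 7.5 kcal/mol for the barrier turned out 0.9 kcal/mol too low. The energy of the whole step appears as a -17.0 kcal/mol reaction energy, between the separate, relaxed molecules of both sides. The barrier rests on a single starting conformer.

You also asked which bonds change, and the lengths answer that. Take the ring bonds around C6: the optimised structures have C3-C6 of length 1.38 Å in the path's first minimum and C8-C6 measuring 1.39 Å at the reactant end of the path. Next come C3-C6 measuring 1.40 Å at the saddle point and C8-C6 measuring 1.42 Å at the saddle point. Then come C3-C6 measuring 1.49 Å at the product end, C8-C6 measuring 1.51 Å in the path's last minimum and C6-C7 measuring 1.55 Å at the product end. The bond that forms deserves its own look, and the saddle-point geometry has C6-C7 measuring 2.17 Å at the saddle point. The forecast of 2.30 Å for C6-C7 was 0.13 Å too long. The potential imitates ωB97M-V in def2-TZVPD. A correction fitted to DFT on steps of this kind raised the energy of the separated reactants by four tenths of a kcal/mol.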